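Reading `C[C:3]1(C)[CH:4]=[CH:6][CH:8]=[C:7](c2ccccc2)[S:9]1>>C[C:3](C)=[CH:4]/[CH:6]=[CH:8]\[C:7](c1ccccc1)=[S:9]` as drawn: C3 carries two methyl groups, C7 carries a phenyl group, and S9 sits between these two carbons. C4, C6 and C8 each carry one hydrogen. The reactant is a six-membered ring of one sulfur and five carbons, and it holds two carbon-carbon double bonds. C3 is its one saturated ring atom, bonded to S9 on one side and to C4 on the other, while C7 is an alkene carbon with a single bond to the sulfur.

One bond breaks and none forms: S9-C3 breaks, the ring opens, and the sulfur is left attached to C7 alone. Along the carbon chain the double bonds change places: C4-C6 drops to a single bond and C8-C7 drops to a single bond, while C3-C4 rises to a double bond and C6-C8 rises to a double bond, drawn cis in the open chain. S9-C7 rises to a double bond, which leaves a terminal carbon-sulfur double bond at one end of the product and C3 as a double-bond carbon at the other.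

As drawn, this reaction is a six-electron ring opening of a 2H-thiopyran, in which the bond from sulfur to the saturated ring carbon breaks, to an open-chain thiocarbonyl compound with a cis middle double bond; a card (a summary in numbers, counted over reactions of one class) of that class is counted over 37 such reactions that we have computed ourselves; all of them start from 2,2-dimethyl-2H-thiopyran, a 2,2-dimethyl-2H-thiopyran with one further group at position 3, 4, 5 or 6, or a 2H-thiopyran whose only group stands at position 6. Energies are electronic energies at ωB97M-V/def2-TZVP//B3LYP-D3(BJ)/def2-SVP in the gas phase; a barrier counts from the minimum at the reactant end of the path. On the card the middle eight tenths of the barriers run from 30.2 kcal/mol to 32.4 kcal/mol, around a median of 31.6 kcal/mol. How far the median of the others carries as an estimate, the members show: left out in turn and given it, they are missed by 1.2 kcal/mol on the mean; for 89% of them it lies within two kcal/mol. Made without this reaction, the estimate is 31.5 kcal/mol. Calculated, this reaction's barrier is 32.5 kcal/mol. The range of eight in ten of the card's barriers has this one at its upper edge, within 0.1 kcal/mol of that end. The estimate came out 1.0 kcal/mol too low, a miss about as large as the card's mean error of 1.2 kcal/mol. At the saddle point, for S9-C3 the card's middle eight tenths run from 2.61 Å to 2.70 Å, the card's estimate is 2.65 Å, the calculated length 2.65 Å.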